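`CN(C)C(=O)[C@@:9](C)([CH3:8])[Se@@:4](C)=[O:2]`

H8-O2 has to form, while H8-C8 and C9-Se4 have to break, and you can read all three off the labelled reaction: `CN(C)C(=O)[C@@:9](C)([CH3:8])[Se@@:4](C)=[O:2]>>CN(C)C(=O)[C:9](C)=[CH2:8].C[Se:4][OH:2]`. The step drawn here, read from left to right, is a selenoxide syn elimination.

Take the left side, which is a single molecule. What do you find at C9? Four groups: the dimethylamide group, bound through its carbonyl carbon; an unlabelled methyl group; the methyl carbon C8; and Se4. So C9 bears no hydrogen at all, and its bond to selenium is the one link between the selenium unit and the amide unit. What does Se4 carry? Three neighbours: C9, a methyl group of its own, and O2, drawn with a double bond. O2 has no other partner on this side. And where is the hydrogen that matters? C8 is drawn with three hydrogens, and H8 is the one of them that moves.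

Now count the changes. Two bonds break, H8-C8 and C9-Se4, and one forms, H8-O2. C8-C9 rises to a double bond. How many molecules stand on the right? Two. What is new in them? The amide product has a methylene end: C8 now bears two hydrogens and its double bond to C9, while C9 keeps the unlabelled methyl group and the dimethylamide group. In the selenium product, Se4 bears its methyl group and O2, drawn with a single bond, and O2 now bears the former H8.

In this class one molecule passes through the saddle point; level, geometries and harmonic frequencies: B3LYP-D3(BJ)/def2-SVP, gas phase; both barriers count from the reactant at its lowest located minimum. The energy that vibrations keep at absolute zero, the zero-point energy, differs between starting point and saddle point: that difference is added. 20.0 kcal/mol in electronic energy, 16.3 kcal/mol with zero-point energy: a correction of -3.7 kcal/mol. 69 reactions counted for the class: a median correction of -3.6 kcal/mol, four in five between -3.9 kcal/mol and -3.3 kcal/mol. Taking 3.6 kcal/mol off the electronic barrier of each of these reactions gave the one with zero-point energy to within 0.3 kcal/mol in at least four cases in five: the margin to keep. Here: 16.4 kcal/mol with the median correction, 16.3 kcal/mol by the calculation: 0.1 kcal/mol apart, inside the margin. This step's electronic barrier is better taken from ωB97M-V/def2-TZVP, which on the same geometries gives 27.4 kcal/mol.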